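Two bonds have to form and two have to break in `c1ccc(-[c:2]2nc[cH:3][n:8][n:5]2)cc1.[CH:7]#[CH:6]>>c1ccc(-[c:2]2nc[cH:3][cH:6][cH:7]2)cc1.[N:8]#[N:5]`: C2-C7 and C3-C6 are new, while C2-N5 and N8-C3 are lost. The atoms N5 and N8 leave as `N#N`, and C6 and C7 of `C#C` take their place in the ring of `c1ccc(-c2ccccn2)cc1`. As drawn, from left to right, this step is a Diels-Alder reaction of a triazine or pyridazine with an alkyne in which dinitrogen leaves in the same kinetic step. From the saddle point the path followed at this level leads down to the aromatic ring and dinitrogen and passes the bicyclic adduct's geometry without stopping at a minimum.

How high is the saddle point of this step, in which kind of energy is its height told, and from which zero is it counted? Each choice yields a number of its own. Of the possible conventions, one serves as the base: here the level is ωB97M-V/def2-TZVP//B3LYP-D3(BJ)/def2-SVP in the gas phase, energies are told in electronic energy and a barrier is measured from the separated molecules, save where something else is named. On this base the calculation arrives at a barrier that comes to 23.4 kcal/mol above the separated molecules, in electronic energy at ωB97M-V/def2-TZVP//B3LYP-D3(BJ)/def2-SVP in the gas phase.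

Zero-point energy is the energy of vibration that a molecule keeps even in its lowest vibrational state. The next kind of energy brings a barrier that comes to 24.3 kcal/mol above the separated molecules, in electronic energy with zero-point energy at ωB97M-V/def2-TZVP//B3LYP-D3(BJ)/def2-SVP in the gas phase. Enthalpy comes next, with a barrier that comes to 23.3 kcal/mol above the separated molecules, in enthalpy at ωB97M-V/def2-TZVP//B3LYP-D3(BJ)/def2-SVP in the gas phase. Free energy opens with a barrier that comes to 35.0 kcal/mol above the separated molecules, in free energy (harmonic, 1 atm) at ωB97M-V/def2-TZVP//B3LYP-D3(BJ)/def2-SVP in the gas phase. The treatment of the low modes gives a barrier that comes to 35.1 kcal/mol above the separated molecules, in free energy (low modes after Grimme, 1 atm) at ωB97M-V/def2-TZVP//B3LYP-D3(BJ)/def2-SVP in the gas phase. A change of standard state brings a barrier that comes to 33.1 kcal/mol above the separated molecules, in free energy (harmonic, 1 M) at ωB97M-V/def2-TZVP//B3LYP-D3(BJ)/def2-SVP in the gas phase. With both changes in place, the saddle point carries a barrier that comes to 33.2 kcal/mol above the separated molecules, in free energy (low modes after Grimme, 1 M) at ωB97M-V/def2-TZVP//B3LYP-D3(BJ)/def2-SVP in the gas phase. The passage from electronic to free energy has a figure of its own too: at B3LYP-D3(BJ)/def2-SVP in the gas phase, free energy (harmonic, 1 M) in place of electronic energy raises the barrier, counted from the separated molecules, by 9.7 kcal/mol.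

From where does the count begin? The partners `c1ccc(-c2nccnn2)cc1` and `C#C` also form a complex, the minimum at the reactant end of the path, and that minimum is a zero of its own. Counted from there, the calculation has a barrier that comes to 26.6 kcal/mol above the complex of the two partners, in electronic energy at ωB97M-V/def2-TZVP//B3LYP-D3(BJ)/def2-SVP in the gas phase. The free-energy count from the complex stands at a barrier that comes to 30.8 kcal/mol above the complex of the two partners, in free energy (harmonic, 1 M) at ωB97M-V/def2-TZVP//B3LYP-D3(BJ)/def2-SVP in the gas phase. Counted from the complex of the two partners the barrier in electronic energy at B3LYP-D3(BJ)/def2-SVP in the gas phase is 4.1 kcal/mol higher than counted from the separated molecules. One caution: in a basis of this size each partner borrows the other's basis functions once the two are close, which lowers the complex and the transition state by a few kcal/mol against the separated molecules (basis-set superposition).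

Where does the step lead? The step has a reaction energy of -97.7 kcal/mol between the minima at the two ends of the path, in electronic energy at B3LYP-D3(BJ)/def2-SVP in the gas phase. The path shows a reaction energy of -99.7 kcal/mol between the minima at the two ends of the path, in electronic energy at ωB97M-V/def2-TZVP//B3LYP-D3(BJ)/def2-SVP in the gas phase.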